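Begin with what the drawing shows. In `CN[C:2](=O)/[C:1](=[CH:3]/O)[NH2:8]` the carbon C1 carries the amino nitrogen N8, is drawn with a double bond to C3, and holds the amide carbonyl carbon C2. C3 bears a hydroxyl group and one hydrogen. C2 carries its carbonyl oxygen and the methylamino group. In `CN[C:2](=O)[CH:3](O)[C-:1]=[NH2+:8]` the amide carbon sits on C3, while C1 is left with two neighbours and a formal negative charge, and N8 has a formal positive charge.

What has to happen, then? The amide group moves from one carbon to its neighbour. C2-C3 forms and C2-C1 breaks. In the drawing C1-C3 drops to a single bond, and C1-N8 rises to a double bond. At the saddle point the reacting atoms C1, C2 and C3 form a ring of three atoms.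

A sceptic has to ask what a barrier for this shift is worth before quoting one. At which level were the structures found, and from where is the height counted? Here the level is B3LYP-D3(BJ)/def2-SVP in the gas phase and the energies are given in electronic energy, unless something else is named; a barrier is counted from the minimum at the reactant end of the path.

How high is the climb with those structures, and what do the other levels make of it? The calculation gives a barrier of 60.6 kcal/mol in electronic energy above the minimum at the reactant end of the path at B3LYP-D3(BJ)/def2-SVP in the gas phase. With the dispersion term left off, it gives a barrier of 60.6 kcal/mol in electronic energy above the minimum at the reactant end of the path at B3LYP/def2-SVP//B3LYP-D3(BJ)/def2-SVP in the gas phase. Next in line, the calculation gives a barrier of 59.8 kcal/mol in electronic energy above the minimum at the reactant end of the path at M06-2X/def2-TZVP//B3LYP-D3(BJ)/def2-SVP in the gas phase. The fourth level yields a barrier of 58.9 kcal/mol in electronic energy above the minimum at the reactant end of the path at ωB97M-V/def2-TZVP//B3LYP-D3(BJ)/def2-SVP in the gas phase.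

And where does the path end relative to its start? The calculation gives a reaction energy in electronic energy between the minima at the two ends of the path at B3LYP-D3(BJ)/def2-SVP in the gas phase that comes to 38.1 kcal/mol. For the second level it gives a reaction energy in electronic energy between the minima at the two ends of the path at B3LYP/def2-SVP//B3LYP-D3(BJ)/def2-SVP in the gas phase that comes to 38.1 kcal/mol. The third level gives a reaction energy in electronic energy between the minima at the two ends of the path at M06-2X/def2-TZVP//B3LYP-D3(BJ)/def2-SVP in the gas phase that comes to 36.5 kcal/mol. The fourth gives a reaction energy in electronic energy between the minima at the two ends of the path at ωB97M-V/def2-TZVP//B3LYP-D3(BJ)/def2-SVP in the gas phase that comes to 34.4 kcal/mol.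

Now the question that matters to anyone quoting one of these heights: how much does the barrier move against the level that found the structures? Taking the levels in the same order, in electronic energy in the gas phase, the change from B3LYP-D3(BJ)/def2-SVP to B3LYP/def2-SVP//B3LYP-D3(BJ)/def2-SVP moves the barrier, counted from the minimum at the reactant end of the path, by 0.0 kcal/mol, which counts as about the same. As for the next, in electronic energy in the gas phase, the change from B3LYP-D3(BJ)/def2-SVP to M06-2X/def2-TZVP//B3LYP-D3(BJ)/def2-SVP moves the barrier, counted from the minimum at the reactant end of the path, by 0.8 kcal/mol, which counts as about the same. Finally, in electronic energy in the gas phase, the change from B3LYP-D3(BJ)/def2-SVP to ωB97M-V/def2-TZVP//B3LYP-D3(BJ)/def2-SVP lowers the barrier, counted from the minimum at the reactant end of the path, by 1.7 kcal/mol.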